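`[CH:3]#[N+:5][NH-:9].CO[C:1]#[C:8]C`

Take nothing on trust here until the atoms have been counted. The reacting atoms close a ring of five: C3, N5 and N9 from `[CH:3]#[N+:5][NH-:9]`, C1 and C8 from `CO[C:1]#[C:8]C`. In the three-atom partner, C3 carries a hydrogen and is drawn with a triple bond to N5, which bears the positive formal charge, and N9 is the terminal nitrogen with one hydrogen and the negative formal charge. In the alkyne, C1 carries the methoxy group and C8 the methyl group. The product `CO[c:1]1[cH:3][n:5][nH:9][c:8]1C` is a five-membered ring.

What has to happen to the bonds? C3-C1 forms and N9-C8 forms. Those are the two new bonds, one at each end of the three-atom partner. Inside the partners, C1-C8 is a triple bond at the start and a ring bond in the product, and C3-N5 likewise gives up its triple bond.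

What remains open can be put as questions. Where along the path does the transition state lie? How long are the two new bonds there, and what are their bond orders? How high is the barrier? How do the two new bonds stand when the energy has gone below the starting point?

A bond order needs a definition to mean anything: the bond orders are of Wiberg's kind, in the IAO basis. An energy needs a zero and a method. The convention here: barriers are counted from the complex of the two partners; unless something else is named they are given in electronic energy, in the gas phase, at B3LYP-D3(BJ)/def2-SVP.

Now walk the path from the reactant end. How many stages does it have? In the calculation, the path has a single stage. Where is the top? The computed profile answers that the transition state comes at 17% of the stretch of the path in which the bonds change. What is there to look at in the molecule at that place? The two gaps across which the partners face one another, carbon to carbon at one end and nitrogen to carbon at the other: 17% into the stretch of the path in which the bonds change, the electronic energy at B3LYP-D3(BJ)/def2-SVP in the gas phase stands at 14.2 kcal/mol above the complex of the two partners; C3-C1 is 2.23 Å long (bond order 0.24), N9-C8 is 2.61 Å long (0.16). How is such a position to be classed? Judged by how far the bond changes have come, the transition state is early.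

How high is the top, then? The optimised saddle point corresponds to a barrier of 14.2 kcal/mol in electronic energy above the complex of the two partners at B3LYP-D3(BJ)/def2-SVP in the gas phase. Does a second method on the same geometry tell another story? It yields a barrier of 14.9 kcal/mol in electronic energy above the complex of the two partners at ωB97M-V/def2-TZVP//B3LYP-D3(BJ)/def2-SVP in the gas phase.

Beyond the top, where does each new bond reach the midpoint of its change? For the carbon-carbon contact, C3-C1 is half changed at 37% of the stretch of the path in which the bonds change. For the nitrogen-carbon contact, N9-C8 is half changed at 52% of that stretch.

One place remains to be inspected, on the product side of both midpoints. Look again at the same two distances and at the energy that goes with them: 74% into the stretch of the path in which the bonds change, the electronic energy at B3LYP-D3(BJ)/def2-SVP in the gas phase stands at 51.3 kcal/mol below the complex of the two partners; C3-C1 is 1.49 Å long (bond order 1.07), N9-C8 is 1.86 Å long (0.87).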